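We write `C/[CH:7]=[N:3]\[CH:6](N)[CH:8]=O>>C[CH:7](/[N:3]=[CH:6]\N)[CH:8]=O` on the board. The forecaster thought of a formyl group travelling from one end of a three-atom frame to the other. Let us read that frame off the structures. In the reactant, C7 carries the methyl group and is double-bonded to N3, and N3 is joined to C6, which carries the amino group and the formyl carbon C8. In the product, C8 sits on C7, and the carbon-nitrogen double bond joins N3 and C6. The C6-C8 bond breaks, the C8-C7 bond forms, C6-N3 rises to a double bond and C7-N3 drops to a single bond.

The forecaster reasoned that C8 would have to pass over the top of N3 and touch C6 and C7 at once. That would force a compact, roughly four-membered arrangement. The forecaster argued that C8 could not keep good overlap with both partners. The carbonyl group on C8 should help somewhat, since its pi system could accept electron density. The amino group on C6 should help too, by donating into the developing imine character at C6. The forecaster concluded that the penalty of such a shift would outweigh this help, and it guessed a figure for the barrier. The forecaster reasoned that a bridged shift would keep both partial bonds alike in length, so it judged the transition state central. It expected C6-C8 to be a little shorter than C8-C7, and it guessed a length for each.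

Now we turn to the calculation and take the geometry before anything else. The transition state carries a single imaginary frequency of 790i cm-1, and the path runs in one stage. We begin with the bond that breaks, and we write down C6-C8 measuring 1.53 Å at the reactant end of the path and then C6-C8 measuring 2.09 Å at the transition state. The forecast of 2.05 Å for C6-C8 was 0.04 Å too short, which counts as a hit. The bond that forms gets two entries on the board as well, C8-C7 measuring 1.52 Å at the product end of the path and C8-C7 measuring 2.11 Å at the transition state. The forecast of 2.15 Å for C8-C7 was 0.04 Å too long, which counts as a hit. Setting the two side by side, C8-C7 at the transition state, 2.11 Å, and C6-C8, 2.09 Å, are about the same.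

Lengths alone leave open how far each bond has come, so we bring in the electronic description. Charges are IAO charges and bond orders are Wiberg bond orders in the IAO basis, at B3LYP-D3(BJ)/def2-SVP. At C8 the optimised structure has a bond order of 0.39 for C8-C7 at the transition state and a bond order of 0.34 for C6-C8. Across the nitrogen we find a bond order of 1.26 for C6-N3 and a bond order of 1.27 for C7-N3. Let us also look at the motion across the barrier top: of the stretching of the two forming and breaking bonds in the imaginary mode, C8-C7 makes up 61%, and of the stretching of the two forming and breaking bonds in the imaginary mode, C6-C8 makes up 39%. Two carbons deserve a pair of charges each. For C7 we note 0.06 e on C7 at the reactant end of the path and -0.09 e on C7 at the transition state. For C8 we note 0.26 e on C8 at the reactant end of the path and 0.21 e on C8 at the transition state.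

Next we put the progress of the two bonds on the board. C8-C7 has made 39% of its change in bond order, and C6-C8 has made 65% of its change in bond order. On average the two forming and breaking bonds stand at 52% of their change in bond order. As for the look of the structure, the blind forecast that the transition state would be central holds: the saddle point is central. At the transition state, C6-C8 is further along than C8-C7, and the same geometry has a synchronicity of 0.75 at the transition state.

That leaves the energies. What follows is electronic energy at ωB97M-V/def2-TZVP on geometries from B3LYP-D3(BJ)/def2-SVP in the gas phase wherever nothing else is named, with each barrier counted from the minimum at the reactant end of the path. The step as a whole comes with a reaction energy in electronic energy between the minima at the two ends of the path at ωB97M-V/def2-TZVP//B3LYP-D3(BJ)/def2-SVP in the gas phase that comes to -11.4 kcal/mol. For the climb itself, the calculation has a barrier of 62.2 kcal/mol in electronic energy above the minimum at the reactant end of the path at ωB97M-V/def2-TZVP//B3LYP-D3(BJ)/def2-SVP in the gas phase. The blind forecast of 45.0 kcal/mol for the barrier in electronic energy above the minimum at the reactant end of the path at ωB97M-V/def2-TZVP//B3LYP-D3(BJ)/def2-SVP in the gas phase was 17.2 kcal/mol too low.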